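In `C[C:1]1=[CH:7][C@H:9]2[C:11](=O)[O:10][C@@H:5]1[C:8](C)=[C:6]2C=O>>C[c:1]1[cH:7][cH:9][c:6](C=O)[c:8](C)[cH:5]1.O=[C:11]=[O:10]`, the reacting atoms C9 and C5 each carry one hydrogen. C9 is bonded to the carbonyl carbon C11, C5 is bonded to the ester oxygen O10, and O10 is bonded to C11, so an ester group links C9 to C5. The other two neighbours of C9 are C7, which carries a hydrogen, and C6, which carries a formyl group. The other two neighbours of C5 are C1 and C8, and each of these carries a methyl group. The reactant has two carbon-carbon double bonds, one between C7 and C1 and one between C6 and C8, and each of them joins a neighbour of C9 to a neighbour of C5. In the reaction, C9-C11 breaks and C5-O10 breaks, and the ester group leaves the carbon framework. One product is carbon dioxide, in which O10-C11 rises to a double bond. The other is a benzaldehyde with two methyl groups, and in its new benzene ring C9 and C5 are ring carbons that bear hydrogen.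

For this reaction's class there is a card (the numbers of one class's reactions, counted together), made from 47 reactions that we computed ourselves; as drawn, each is a retro-Diels-Alder loss of carbon dioxide from the bicyclic adduct of a 2-pyrone and an alkyne; they all start from the adduct of 2-pyrone, or a 2-pyrone with one group at position 3, 4, 5 or 6, and a disubstituted alkyne; their size: 11 to 15 non-hydrogen atoms in all. Measured from the minimum at the reactant end of the path, every barrier here is an electronic energy at ωB97M-V/def2-TZVP//B3LYP-D3(BJ)/def2-SVP in the gas phase. The card's barriers have a median of 19.2 kcal/mol; eight of ten lie between 16.9 kcal/mol and 21.3 kcal/mol. With each member left out in turn, the median of the others misses its barrier by 1.9 kcal/mol on the mean and comes within two kcal/mol for 68% of them. This reaction's own estimate, made without it, is 19.2 kcal/mol. 22.0 kcal/mol is the barrier from this reaction's own calculation. This reaction's barrier falls over the upper end of the span of eight of ten of the card's barriers. The estimate is 2.8 kcal/mol too low; this miss is larger than the card's mean error, 1.9 kcal/mol. At the saddle point, in eight of ten of the card's reactions C9-C11 measures between 1.67 Å and 1.81 Å; the card's estimate is 1.73 Å, the calculated length 1.75 Å; in eight of ten of the card's reactions C5-O10 measures between 1.88 Å and 1.96 Å; the card's estimate is 1.93 Å, the calculated length 1.94 Å.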